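`[CH:4]#[N+:2][O-:5].O=C1C=CC(=O)[CH:8]=[C:1]1Cl`

Chlorine sits on C1 and hydrogen on C8 in `[CH:4]#[N+:2][O-:5].O=C1C=CC(=O)[CH:8]=[C:1]1Cl>>O=C1C=CC(=O)[C@H:8]2[CH:4]=[N:2][O:5][C@@:1]12Cl`. C1 and C8 share the double bond of a six-membered ring. Each of them is joined to a carbonyl carbon. On the other partner, C4 carries one hydrogen and a triple bond to N2. N2 carries the formal plus charge and is joined to O5, which carries the formal minus charge.

The step drawn here, read from left to right, is a 1,3-dipolar cycloaddition of a nitrile oxide to an alkene.

Two bonds must form: C4-C8 and O5-C1. C8-C1 drops to a single bond, and C4-N2 drops to a double bond. The new ring holds five atoms: C4, N2, O5, C1 and C8.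

What should that cost? The forecaster pictured the quinone as a strongly electron-poor alkene. It reasoned that the chlorine on C1 would pull still more density away. The forecaster thought a small, unsubstituted dipole should meet such an alkene readily.

And what should it release? The forecaster argued that turning two pi bonds into two sigma bonds should run clearly downhill. It expected the quinone's lost conjugation and the fused ring to take back part of that gain. It also expected chlorine and oxygen on one carbon to restore some of it.

Now I need a real number for the climb. I fix the convention: unless something else is named, barriers are counted from the separated molecules and given in electronic energy, in the gas phase, at ωB97M-V/def2-TZVP//B3LYP-D3(BJ)/def2-SVP. The calculation gives a barrier that comes to 12.0 kcal/mol in electronic energy above the separated molecules at ωB97M-V/def2-TZVP//B3LYP-D3(BJ)/def2-SVP in the gas phase. The blind forecast of 9.0 kcal/mol for the barrier in electronic energy above the separated molecules at ωB97M-V/def2-TZVP//B3LYP-D3(BJ)/def2-SVP in the gas phase was 3.0 kcal/mol too low.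

I commit to that saddle point and change the kind of energy, one step at a time. I start with a barrier that comes to 13.2 kcal/mol in electronic energy with zero-point energy above the separated molecules at ωB97M-V/def2-TZVP//B3LYP-D3(BJ)/def2-SVP in the gas phase. Next comes a barrier that comes to 12.3 kcal/mol in enthalpy above the separated molecules at ωB97M-V/def2-TZVP//B3LYP-D3(BJ)/def2-SVP in the gas phase.

Free energy is the next stop. The free energy of activation is the free energy of the saddle point minus that of the reactants, and it is the quantity that enters the rate expression. Here I find a barrier that comes to 24.4 kcal/mol in free energy (harmonic, 1 atm) above the separated molecules at ωB97M-V/def2-TZVP//B3LYP-D3(BJ)/def2-SVP in the gas phase. The treatment of the low modes brings a barrier that comes to 24.7 kcal/mol in free energy (low modes after Grimme, 1 atm) above the separated molecules at ωB97M-V/def2-TZVP//B3LYP-D3(BJ)/def2-SVP in the gas phase. The standard state is the last choice. I write down a barrier that comes to 22.5 kcal/mol in free energy (harmonic, 1 M) above the separated molecules at ωB97M-V/def2-TZVP//B3LYP-D3(BJ)/def2-SVP in the gas phase. Beside it I write a barrier that comes to 22.8 kcal/mol in free energy (low modes after Grimme, 1 M) above the separated molecules at ωB97M-V/def2-TZVP//B3LYP-D3(BJ)/def2-SVP in the gas phase.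

Now the level of theory. Keeping the structures of the saddle point and of the minima on both sides as B3LYP-D3(BJ)/def2-SVP gave them, the barrier in electronic energy above the separated molecules in the gas phase is 7.3 kcal/mol at B3LYP-D3(BJ)/def2-SVP, 5.6 kcal/mol at B3LYP-D3(BJ)/6-31G(d), 10.8 kcal/mol at M06-2X/6-31G(d) and 12.0 kcal/mol at ωB97M-V/def2-TZVP. I compare each with the geometry's own level. From B3LYP-D3(BJ)/def2-SVP to B3LYP-D3(BJ)/6-31G(d)//B3LYP-D3(BJ)/def2-SVP the barrier, counted from the separated molecules, falls by 1.7 kcal/mol; both barriers are in electronic energy in the gas phase. From B3LYP-D3(BJ)/def2-SVP to M06-2X/6-31G(d)//B3LYP-D3(BJ)/def2-SVP the barrier, counted from the separated molecules, rises by 3.5 kcal/mol; both barriers are in electronic energy in the gas phase.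

Where does the step lead? The path ends with a -36.9 kcal/mol reaction energy in electronic energy between the minima at the two ends of the path at ωB97M-V/def2-TZVP//B3LYP-D3(BJ)/def2-SVP in the gas phase. I also have a -27.5 kcal/mol reaction energy in electronic energy between the minima at the two ends of the path at B3LYP-D3(BJ)/def2-SVP in the gas phase. The separated sides give a -42.1 kcal/mol reaction energy in electronic energy between the separate, relaxed molecules of the two sides at ωB97M-V/def2-TZVP//B3LYP-D3(BJ)/def2-SVP in the gas phase. The blind forecast of -36.0 kcal/mol for the reaction energy in electronic energy between the separate, relaxed molecules of the two sides at ωB97M-V/def2-TZVP//B3LYP-D3(BJ)/def2-SVP in the gas phase was 6.1 kcal/mol too high.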